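The forecaster saw the structures, the bonds that change, the level and the medium, and it saw no number of the calculation: no barrier, no length, no charge. The structures are these: `C1CC1[NH2+:3][BH3-:1].CC(C)(Br)[CH:2]=[O:9]>>C1CC1[NH:3][BH2:1].CC(C)(Br)[CH2:2][OH:9]`. The step drawn here, read from left to right, is a transfer of two hydrogens from an amine borane to a carbonyl group. Partner A is `[BH3-:1][NH2+:3]C1CC1`, which bears B1, N3, H1 and H3, and partner B is `CC(C)(Br)[CH:2]=[O:9]`, which bears C2 and O9.

On the left side, B1 carries H1 and is bonded to N3, while N3 carries H3 and a three-membered carbon ring. C2 is the carbonyl carbon, double-bonded to O9 and attached to a carbon that bears a bromine and two methyl groups. On the right side, the former H1 stands on C2 and the former H3 stands on O9, while B1 and N3 remain bonded to one another. Two bonds form, H3-O9 and H1-C2, and two break, H3-N3 and B1-H1, while C2-O9 drops to a single bond.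

The forecaster pictured H1 going over as a hydride to C2 and H3 going over as a proton to O9 in one transition state. It reasoned that the bromine should withdraw electron density and make C2 more electrophilic. It thought that the two methyl groups and the bromine should also hinder the approach of the borane somewhat. The forecaster reasoned that the cyclopropyl group on N3 should make H3 slightly more acidic and ease the proton transfer. It expected the same group to reduce the hydridic character of the boron hydrogens slightly. The forecaster judged that these effects would partly cancel. It inferred from this one definite figure for the free-energy barrier above the encounter complex. The forecaster argued that the hydride would be the component that starts bond formation at carbon and that the proton would come behind it. It expected B1-H1 to stretch strongly and H3-N3 to lengthen by less. It guessed a definite length for each of these two bonds. The forecaster judged that the transition state as a whole would be central.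

The first question for the calculation is the height of the step. Energies are given in free energy (harmonic, 1 atm) at PBE0-D3(BJ)/def2-TZVP//B3LYP-D3(BJ)/def2-SVP in the gas phase and a barrier is counted from the complex of the two partners, unless something else is named. The calculation finds a 5.7 kcal/mol barrier above the complex of the two partners, in free energy (harmonic, 1 atm) at PBE0-D3(BJ)/def2-TZVP//B3LYP-D3(BJ)/def2-SVP in the gas phase. The blind forecast of 24.0 kcal/mol for the barrier in free energy (harmonic, 1 atm) above the complex of the two partners at PBE0-D3(BJ)/def2-TZVP//B3LYP-D3(BJ)/def2-SVP in the gas phase turned out 18.3 kcal/mol too high. The energy balance of the whole step comes next, with a -22.1 kcal/mol reaction energy between the minima at the two ends of the path, in free energy (harmonic, 1 atm) at PBE0-D3(BJ)/def2-TZVP//B3LYP-D3(BJ)/def2-SVP in the gas phase.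

The saddle point can also be taken apart into its two partners, each frozen in the shape it has there. The electronic distortion energy of partner A at B3LYP-D3(BJ)/def2-SVP in the gas phase, 14.7 kcal/mol, is smaller than that of partner B, 17.0 kcal/mol. The two distorted partners then meet with an electronic interaction energy of -36.1 kcal/mol between the two distorted partners at the transition state at B3LYP-D3(BJ)/def2-SVP in the gas phase. A separate question concerns the frontier orbitals of the partners as they stand before reaction. The gap from the HOMO of partner A to the LUMO of partner B at B3LYP-D3(BJ)/def2-SVP, 6.2 eV, is smaller than the gap from the HOMO of partner B to the LUMO of partner A at B3LYP-D3(BJ)/def2-SVP, 8.0 eV.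

The geometry of the saddle point comes next, one changing bond at a time. Start with H3-N3, where the computed path has an H3-N3 distance of 1.03 Å at the reactant end of the path and an H3-N3 distance of 1.10 Å at the transition state. The forecast of 1.12 Å for H3-N3 turned out 0.02 Å too long, which counts as a hit. The boron side of the step is B1-H1, and here the optimised structures have a B1-H1 distance of 1.23 Å at the reactant end of the path and a B1-H1 distance of 1.36 Å at the transition state. The forecast of 1.38 Å for B1-H1 turned out 0.02 Å too long, which counts as a hit. Then come the two forming bonds, and the transition state has an H3-O9 distance of 1.48 Å and an H1-C2 distance of 1.41 Å. For comparison, the same two bonds show an H3-O9 distance of 0.97 Å at the product end of the path and an H1-C2 distance of 1.11 Å.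

Bond orders add a second measure of the same bonds. Bond orders are Wiberg bond orders in the IAO basis and charges are IAO charges, at B3LYP-D3(BJ)/def2-SVP. Taking the breaking pair, the bond order of H3-N3 at the transition state, 0.67, is larger than that of B1-H1, 0.54. Taking the forming pair, the bond order of H3-O9 at the transition state, 0.21, is smaller than that of H1-C2, 0.39. Among the other bonds, the transition state has a C2-O9 bond order of 1.44 at the transition state and a B1-N3 bond order of 0.87.

Charges can be read the same way, each atom at the reactant end and at the transition state. The carbonyl group comes in with a charge of -0.37 e on O9 at the reactant end of the path and a charge of -0.54 e on O9 at the transition state. Its carbon has a charge of 0.29 e on C2 at the reactant end of the path and a charge of 0.19 e on C2 at the transition state. On the amine borane side, the calculation has a charge of -0.36 e on B1 at the reactant end of the path and a charge of -0.17 e on B1 at the transition state. The hydrogen that leaves boron shows a charge of -0.06 e on H1 at the reactant end of the path and a charge of 0.03 e on H1 at the transition state.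

The last question is how far each bond has come at the saddle point. B1-H1 has made 45% of its change in bond order, and H1-C2 has made 42% of its change in bond order. H3-O9 has made 22% of its change in bond order, and H3-N3 has made 21% of its change in bond order. On average the four forming and breaking bonds stand at 32% of their change in bond order. The blind forecast that the transition state would be central does not hold: the transition state is early.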